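I start with what the forecaster could see: the two structures, the bonds that change, the level, the medium and the question asked. It could see no number of the calculation. I read the structures the same way, atom by atom.

As drawn, from left to right, this step is an allylboration of an aldehyde.

Partner A is `CO[B:4]([CH2:3]/[CH:9]=[CH:6]/Cl)OC`, which bears C3, B4, C6 and C9, and partner B is `[O:7]=[CH:2]CF`, which bears C2 and O7. In partner A, B4 carries two methoxy groups and C3. C3 is a methylene end joined to C9, and C9 is double-bonded to C6, which bears the chlorine. In partner B, C2 is double-bonded to O7 and carries the fluoromethyl group. Two bonds must form: C6-C2 and B4-O7. One must break: C3-B4. The other changes are bookkeeping. C9-C3 rises to a double bond. C6-C9 drops to a single bond. O7-C2 drops to a single bond. In the product, B4 carries three oxygens and C6 keeps its chlorine. The reacting atoms C6, C2, O7, B4, C3 and C9 form a ring of six atoms at the transition state, in a chair.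

What would someone make of this with no numbers? The forecaster reasoned that the two methoxy groups would weaken the Lewis acidity of B4 by back-donation. It thought that this would raise the barrier. It reasoned that the chlorine on C6 would slow the attack on C2 somewhat. It thought the fluoromethyl group should help by making C2 more electrophilic. The forecaster concluded that the methoxy groups would be the main brake on the barrier.

The geometry came next. The forecaster reasoned that B4-O7 should be advanced at the transition state because O7 would bind the electron-poor boron early. It expected C6-C2 to be a little long for a forming carbon-carbon bond because the chlorine should make C6 less reactive. The forecaster concluded that the transition state would sit near the middle of the path.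

Now I turn to the calculation. What follows is electronic energy at ωB97M-V/def2-TZVP on geometries from B3LYP-D3(BJ)/def2-SVP in the gas phase wherever nothing else is named, with each barrier counted from the complex of the two partners. I take the height of the step first. The calculation gives a barrier of 16.0 kcal/mol in electronic energy above the complex of the two partners at ωB97M-V/def2-TZVP//B3LYP-D3(BJ)/def2-SVP in the gas phase. The blind forecast of 18.0 kcal/mol for the barrier in electronic energy above the complex of the two partners at ωB97M-V/def2-TZVP//B3LYP-D3(BJ)/def2-SVP in the gas phase was 2.0 kcal/mol too high, which counts as a hit. One energy more before the geometry. The step ends with a reaction energy of -33.9 kcal/mol in electronic energy between the minima at the two ends of the path at ωB97M-V/def2-TZVP//B3LYP-D3(BJ)/def2-SVP in the gas phase.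

What kind of point is the top of the path? The transition state has a single imaginary frequency of 299i cm-1. What moves in that mode? Of the stretching of the three forming and breaking bonds in the imaginary mode, C6-C2 makes up 73%. I write down the other two as well. Of the stretching of the three forming and breaking bonds in the imaginary mode, B4-O7 makes up 15%. Of the stretching of the three forming and breaking bonds in the imaginary mode, C3-B4 makes up 12%.

I go to the new carbon-carbon bond. The optimised structure has C6-C2 measuring 2.27 Å at the transition state. The forecast of 2.25 Å for C6-C2 was 0.02 Å too short, which counts as a hit. The finished bond comes with C6-C2 measuring 1.54 Å at the product end of the path.

Boron and oxygen are next. At the saddle point I find B4-O7 measuring 1.58 Å at the transition state. The forecast of 1.65 Å for B4-O7 was 0.07 Å too long, which counts as a hit. The path ends with B4-O7 measuring 1.37 Å at the product end of the path.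

The one bond that breaks is C3-B4. I read C3-B4 measuring 1.59 Å at the reactant end of the path, then C3-B4 measuring 1.74 Å at the transition state.

Now the cost of shape. Partner A needs 34.7 kcal/mol of electronic energy to distort partner A into its transition-state shape at B3LYP-D3(BJ)/def2-SVP in the gas phase. Partner B needs 9.6 kcal/mol of electronic energy to distort partner B into its transition-state shape at B3LYP-D3(BJ)/def2-SVP in the gas phase. Once distorted, the two partners meet with an electronic interaction energy of -43.6 kcal/mol between the two distorted partners at the transition state at B3LYP-D3(BJ)/def2-SVP in the gas phase.

I want the electrons now. By bond order is meant the Wiberg bond order in the IAO basis, by charge the IAO charge, at B3LYP-D3(BJ)/def2-SVP. The oxygen shows a charge of -0.38 e on O7 at the reactant end of the path, then a charge of -0.32 e on O7 at the transition state. The carbonyl carbon has a charge of 0.27 e on C2 at the reactant end of the path, then a charge of 0.20 e on C2 at the transition state. Boron has a charge of 0.50 e on B4 at the reactant end of the path, then a charge of 0.48 e on B4 at the transition state. Between the partners, partner B has given up 0.07 e of charge at the transition state, and partner A has taken up 0.07 e of charge at the transition state.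

Now the bonds themselves. The two forming bonds carry a bond order of 0.29 for C6-C2 at the transition state and a bond order of 0.65 for B4-O7. The breaking bond keeps a bond order of 0.67 for C3-B4. The three bonds that shift order show a bond order of 1.21 for C9-C3, a bond order of 1.54 for C6-C9 and a bond order of 1.44 for O7-C2.

How far has each bond come? C6-C2 stands at 29% of its change in bond order. For the link to oxygen, B4-O7 stands at 58% of its change in bond order. For the bond that breaks, C3-B4 stands at 28% of its change in bond order. On average the three forming and breaking bonds stand at 39% of their change in bond order. I note the sequence too. Along the path C3-B4 lags behind B4-O7. Along the path the bonds change in one stage.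

And the place of the transition state on the path? The blind forecast that the transition state would be central does not hold: this is an early transition state.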